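`CO[C:3]1=[C:8](C)[CH2:1][S:4](=O)(=O)[CH2:5]1>>CO[C:3]([C:8](C)=[CH2:1])=[CH2:5].O=[S:4]=O`

`CCOC(=O)[C:3]1=[C:8](C)[CH2:1][S:4](=O)(=O)[CH2:5]1>>CCOC(=O)[C:3]([C:8](C)=[CH2:1])=[CH2:5].O=[S:4]=O`

The pair shown is made of two reactions of a single class: from left to right as drawn, a cheletropic loss of sulfur dioxide from a 3-sulfolene to a diene each time.

One group differs: the methoxy member has a methoxy group on C3, and the ethoxycarbonyl member has an ethoxycarbonyl group there. On the left-hand side of each reaction stands one molecule, a five-membered ring with two oxygens on its sulfur. Its ring atoms, in sequence, are C1, S4, C5, C3 and C8, with the double bond between C3 and C8. On the right-hand side stand two molecules: sulfur dioxide, which holds S4, and an open-chain diene with the carbon chain C1, C8, C3, C5.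

The bond changes are common to both members. Two bonds break, C1-S4 and C5-S4, and the ring is gone. C1-C8 rises to a double bond, C3-C5 rises to a double bond, and C8-C3 drops to a single bond. No pair of atoms unbonded on the left-hand side is bonded on the right-hand side.

On the left-hand side, the changed group sits on a ring carbon of the double bond, with C5 next to it and S4 one atom further along. On the right-hand side, it sits on C3 as an inner carbon of the diene, next to the methylene end C5. That places it directly on an atom whose bonds change, C3 being part of both C3-C5 and C8-C3. The methoxy group is attached through its oxygen, the ethoxycarbonyl group through its carbonyl carbon.

The same structures, optimised at B3LYP-D3(BJ)/def2-SVP, are used for both kinds of energy, and the harmonic frequencies come from that level; one definition serves both members: right-hand side less left-hand side, taken between the separate, relaxed molecules of the two sides; which member has the lower, that is the more negative, reaction energy is said only for differences above 1.0 kcal/mol; the level B3LYP-D3(BJ)/def2-SVP and the gas phase are common to the four reaction energies; free energy is meant at 298.15 K, with each molecule as an ideal gas at 1 atm; both reactions split one molecule into two; the entropy gained with the new free motion enters only the free energy, with a minus sign.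

The methoxy member has a reaction energy of 5.0 kcal/mol in electronic energy, the ethoxycarbonyl member one of 13.0 kcal/mol; the difference comes to 8.0 kcal/mol, and the lower value belongs to the methoxy member.

In free energy the reaction energy of the methoxy member is -10.2 kcal/mol and that of the ethoxycarbonyl member -2.8 kcal/mol: a difference of 7.4 kcal/mol, and the methoxy member lies lower.

Subtracting the methoxy member's reaction energy from the ethoxycarbonyl member's gives the energy of a formal exchange: the ethoxycarbonyl member's reaction forwards, the methoxy member's backwards.

On going from electronic energy to free energy the reaction energy of the methoxy member shifts by -15.2 kcal/mol, the one of the ethoxycarbonyl member by -15.8 kcal/mol; the difference between the two changes by 0.6 kcal/mol, from +8.0 kcal/mol to +7.4 kcal/mol.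

Within the class (365 counted pairs from 285 reactions), signs aside, the median is 16.4 kcal/mol for a reaction energy's shift and 0.4 kcal/mol for a difference's change, and 0.8 kcal/mol bounds the change in eight pairs out of ten; 269 pairs can be ranked in electronic energy, and in free energy the ranking is unchanged in 248, reversed in none and lost, as too close, in 21; that count includes this pair.

If a further pair from the class is to be judged, no correction is applied: the difference in electronic energy is taken over in free energy, and eight times out of ten that misses by 0.8 kcal/mol or less; the lower member stays the lower in 248 of 269 pairs that can be ranked; for a single reaction energy the median shift is 16.4 kcal/mol, two times the difference's 0.4 kcal/mol or more; agreement between the two settings is counted; the accuracy of the harmonic treatment is a separate matter.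

This pair: a change of 0.6 kcal/mol in the difference, within the 0.8 kcal/mol that covers eight pairs in ten; the ranking is the same both times: the methoxy member lies lower in electronic energy and in free energy.

How often such an estimate holds was counted on some computed cases of the class; for further cases it may hold less often.

Oxidised sulfur needs a larger basis than def2-SVP. On the same geometries the more reliable ωB97M-V/def2-TZVP gives electronic reaction energies of +14.5 kcal/mol for the methoxy member and +22.2 kcal/mol for the ethoxycarbonyl member. In free energy that makes +6.4 kcal/mol for the ethoxycarbonyl member, which is uphill, not downhill.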